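The forecaster had the drawn structures before it, the list of bonds that change, and the method to be used; it had no energy, no distance and no bond order. What the drawings show can be said at once. The reactant `N/[CH:2]=[CH:4]/[CH:3]=[C:5]=[O:8]` carries an amino group on C2, a double bond from C2 to C4, a single bond from C4 to C3, and a ketene unit that runs from C3 through C5 to O8. The products are `N[C:2]#[CH:4]` and `[OH:8][C:5]#[CH:3]`. To get from one side to the other, H2 has to leave C2 and arrive at O8, and the carbon chain has to part in the middle. In terms of bonds, O8-H2 forms, C2-H2 breaks and C4-C3 breaks. The two carbon-carbon double bonds of the reactant are drawn as triple bonds in the fragments, and the oxygen ends up singly bonded to C5. The atoms C2, C4, C3, C5, O8 and H2 make up a ring of six atoms at the transition state.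

From this starting point the forecaster reasoned mainly from the balance between the two sides. It argued that the reactant should profit from conjugation running from the amino lone pair through the double bond into the ketene, whereas the products would be two isolated alkynes. One of these fragments was thought to be an unstable tautomer of a ketene. The forecaster concluded that giving up the conjugated chain and a strong carbon-carbon single bond should cost energy. For a cyclic one-step process with that balance, it expected a transition state that looks like the products. The central carbon-carbon bond should then be stretched a good way toward cleavage, and the hydrogen should already lie close to the oxygen. The forecaster thought that the amino group would help somewhat by supporting the developing amino-substituted fragment. It also judged the ketene oxygen to be a reasonable acceptor for the hydrogen. Even so, the forecaster assumed that the intrinsic cost of cleaving the single bond would add to the unfavourable balance, so that the barrier should be high.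

The discussion can now turn to the optimised saddle point, beginning with its geometry. The hydrogen in transit is the natural place to begin. In the reactant the optimised structure has a C2-H2 distance of 1.10 Å at the reactant end of the path, and the saddle point shows a C2-H2 distance of 1.42 Å at the transition state. On the oxygen side the calculation finds an O8-H2 distance of 1.17 Å, to be set beside an O8-H2 distance of 0.99 Å at the product end of the path. For this contact, the blind forecast of 1.25 Å for O8-H2 at the transition state is 0.08 Å longer than the calculated value and counts as a hit.

The carbon chain is the next matter. The bond between the two fragments starts from a C4-C3 distance of 1.47 Å at the reactant end of the path and reaches a C4-C3 distance of 2.50 Å at the transition state. The forecast of 2.05 Å for C4-C3 is 0.45 Å shorter than the calculated value.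

Distances alone do not tell what remains of a bond, and a second measure is needed; by bond order is meant the Wiberg bond order in the IAO basis, by charge the IAO charge. On that measure the bond order of C4-C3 at the transition state, 0.22, is smaller than that of C2-H2, 0.36. The incoming contact appears as O8-H2 with a bond order of 0.48 at the transition state. Expressed as progress, O8-H2 stands at 64% of its change in bond order, and C2-H2 stands at 63% of its change in bond order. For the chain, C4-C3 stands at 79% of its change in bond order. Over the set, the three forming and breaking bonds have made 69% of their change in bond order on average. As to where the saddle point lies along the path, the blind forecast that the transition state would be late holds: this is a late transition state.

The energies remain, and their convention has to be fixed beforehand: the level is B3LYP-D3(BJ)/def2-SVP in the gas phase and the energies are given in electronic energy, unless something else is named; a barrier is counted from the minimum at the reactant end of the path. Between the ends of the path the computed balance is a 74.7 kcal/mol reaction energy in electronic energy between the minima at the two ends of the path at B3LYP-D3(BJ)/def2-SVP in the gas phase. The climb to the saddle point comes out as a barrier of 94.6 kcal/mol in electronic energy above the minimum at the reactant end of the path at B3LYP-D3(BJ)/def2-SVP in the gas phase. With respect to that height, the blind forecast of 52.0 kcal/mol for the barrier in electronic energy above the minimum at the reactant end of the path at B3LYP-D3(BJ)/def2-SVP in the gas phase lies 42.6 kcal/mol under the calculated value.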